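One group separates the two reactions: the primary amine carries a 2-fluorophenyl group in one member and a cyclopropyl group in the other. The 2-fluorophenyl member is drawn as `C[C:1](C)=[O+:5][O-:6].Fc1ccccc1C[NH2:7]>>C[C:1](C)([O:5][OH:6])[NH:7]Cc1ccccc1F`, and the cyclopropyl member has the amine `NCC1CC1` in place of `NCc1ccccc1F`. The six-membered ring of the first amine bears fluorine on the ring carbon beside the point of attachment, while the second amine has a three-membered ring of carbon atoms.

In both members, C1-N7 forms, N7-H7 breaks and O6-H7 forms, and C1-O5 drops to a single bond. O5 and O6 stay bonded to each other, and the products, `C[C:1](C)([NH:7]Cc1ccccc1F)[O:5][OH:6]` and `C[C:1](C)([NH:7]CC1CC1)[O:5][OH:6]`, carry a hydroperoxide group on C1. The changed group sits on the methylene carbon attached to N7. It therefore stands on no atom that makes or breaks a bond, and that methylene carbon lies between it and N7.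

What does the change do to the barrier, and how far has each bond come at the transition state? As to the energies, energies are given in electronic energy at ωB97M-V/def2-TZVP//B3LYP-D3(BJ)/def2-SVP in the gas phase and a barrier is counted from the separated molecules, unless something else is named. Going from the cyclopropyl member to the 2-fluorophenyl member raises the barrier in electronic energy above the separated molecules at ωB97M-V/def2-TZVP//B3LYP-D3(BJ)/def2-SVP in the gas phase by 2.8 kcal/mol, from -6.3 kcal/mol to -3.5 kcal/mol.

For the bonds at the transition state, by bond order is meant the Wiberg bond order in the IAO basis, at B3LYP-D3(BJ)/def2-SVP. The transition state is early in both members. N7 is the reacting atom beside the methylene carbon, and C1-N7 and N7-H7 both end there. How do these two bonds stand to each other? At the transition state of the cyclopropyl member, N7-H7 is less advanced than C1-N7, and at the transition state of the 2-fluorophenyl member, C1-N7 is further along than N7-H7.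

What of O6-H7, the new bond to the migrating hydrogen? At the transition state of the cyclopropyl member, C1-N7 is further along than O6-H7, and at the transition state of the 2-fluorophenyl member, C1-N7 is further along than O6-H7. And the two bonds to H7? At the transition state of the cyclopropyl member, N7-H7 and O6-H7 are about equally far along, and at the transition state of the 2-fluorophenyl member, N7-H7 and O6-H7 are about equally far along. Set side by side, the two members are about the same in the mean share of their change in bond order that the three forming and breaking bonds have made, the share of its change in bond order that C1-N7 has made, the share of its change in bond order that O6-H7 has made and the share of its change in bond order that N7-H7 has made, all at the transition state.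

How evenly do the bonds change? The synchronicity at the transition state of the cyclopropyl member, 0.49, is larger than that at the transition state of the 2-fluorophenyl member, 0.34. Where does each reaction end? The reaction energy in electronic energy between the separate, relaxed molecules of the two sides at ωB97M-V/def2-TZVP//B3LYP-D3(BJ)/def2-SVP in the gas phase for the cyclopropyl member, -42.9 kcal/mol, is higher than that for the 2-fluorophenyl member, -44.3 kcal/mol. For the level of the geometries, the barrier in electronic energy above the separated molecules at B3LYP-D3(BJ)/def2-SVP in the gas phase for the 2-fluorophenyl member, -7.9 kcal/mol, is higher than that for the cyclopropyl member, -9.7 kcal/mol.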